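`CC(C)O[c:1]1[n:2][n:3][cH:4][n:8][n:10]1.[CH:6]#[CH:7]>>CC(C)O[C@:1]12[N:2]=[N:3][C@H:4]([N:8]=[N:10]1)[CH:7]=[CH:6]2`

`CC(C)O[c:1]1[n:2][n:3][cH:4][n:8][n:10]1.C[C:7]#[CH:6]>>CC(C)O[C@@:1]12[N:2]=[N:3][C@@H:4]([N:8]=[N:10]1)[C:7](C)=[CH:6]2`

Each of the two reactions drawn here, read from left to right, is a Diels-Alder reaction of an azine with an alkyne.

In the hydrogen member and in the methyl member alike, the azine is the same molecule, a six-membered ring of four nitrogen atoms and two carbon atoms. Its ring runs C1, N2, N3, C4, N8, N10; C1 carries an isopropoxy group through its oxygen atom, and C4 carries a hydrogen atom. The alkyne brings the carbon atoms C6 and C7, joined by a triple bond, with a hydrogen atom on C6 in both members. Two bonds form: C1-C6 and C4-C7. As drawn, no link between two atoms is lost. Each of C1-N2, N3-C4, C1-N10 and N8-C4 drops to a single bond, each of N2-N3 and N10-N8 rises to a double bond, and C6-C7 is a double bond in the product. The one group that is changed stands on C7: a hydrogen atom in the hydrogen member, a methyl group in the methyl member. C7 is itself a reacting atom, the alkyne end that bonds to C4. Each product is a bicyclic molecule with C1 and C4 as bridgeheads, linked by three two-atom bridges: N2-N3, N10-N8 and C6-C7.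

Which barrier is the lower is said only for gaps over 1.0 kcal/mol; no structure is optimised anew for either level: the geometries are those of B3LYP-D3(BJ)/def2-SVP; the zero of both barriers is the separated molecules; the numbers compared are electronic energies in the gas phase.

For the hydrogen member the barrier at B3LYP/def2-SVP is 22.9 kcal/mol, for the methyl member it is 24.4 kcal/mol; the hydrogen member's is the lower by 1.5 kcal/mol.

At B3LYP-D3(BJ)/def2-SVP, the hydrogen member has a barrier of 16.1 kcal/mol and the methyl member one of 16.4 kcal/mol: 0.3 kcal/mol apart, and so too close to call.

Between B3LYP/def2-SVP and B3LYP-D3(BJ)/def2-SVP the two barriers move by -6.8 kcal/mol (the hydrogen member) and -8.0 kcal/mol (the methyl member); with its sign, as the methyl member's barrier less the hydrogen member's, the gap reads +1.5 kcal/mol and then +0.3 kcal/mol: a move of 1.2 kcal/mol.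

Across 50 counted pairs of 50 reactions in this class, 8.0 kcal/mol is the median size of a barrier's move and 0.9 kcal/mol that of a gap's; eight of ten gaps move by 1.2 kcal/mol or less; 28 of the pairs have a gap that is called at B3LYP/def2-SVP: at B3LYP-D3(BJ)/def2-SVP the order is kept in 15 of these, turned round in none and too close to call in 13; this pair is among those counted.

When a further pair of the class is taken up, what the gap is at B3LYP/def2-SVP serves as the estimate at B3LYP-D3(BJ)/def2-SVP, and eight of ten stay within 1.2 kcal/mol of that; a single barrier is another matter: its median move, 8.0 kcal/mol, is at least twice the gap's, 0.9 kcal/mol; these numbers are on the change of level alone, not on how true either level is.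

Here the gap moves by 1.2 kcal/mol, which is within the allowance of 1.2 kcal/mol; the order of the two is called at B3LYP/def2-SVP and too close to call at B3LYP-D3(BJ)/def2-SVP.

How often such an estimate holds was counted on some computed cases of the class; for further cases it may hold less often.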